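Groups at the reacting atoms, straight off the drawing: `Fc1cc(F)cc([C:4]#[N+:2][S-:3])c1.C[C:7]#[C:5]Br>>C[c:7]1[s:3][n:2][c:4](-c2cc(F)cc(F)c2)[c:5]1Br`. C4 carries an aryl ring, a phenyl with fluorine at both positions meta to the attachment point and hydrogen at both ortho positions and at the para position. Its only other neighbour is N2. N2 stands in the middle of the three-atom chain, bonded to C4 and S3 alone, with a formal plus charge. S3 is the terminal atom of that chain, bears a formal minus charge and carries no substituent. On the other partner, C7 carries a methyl group and C5 carries bromine. Neither alkyne carbon has a hydrogen on it.

The step drawn here, read from left to right, is a 1,3-dipolar cycloaddition of a nitrile sulfide to an alkyne.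

The nitrile sulfide is `Fc1cc(F)cc([C:4]#[N+:2][S-:3])c1` and the alkyne is `C[C:7]#[C:5]Br`. The three-atom unit is C4, N2 and S3, and the two-atom unit is C5 and C7. The ends of the first unit, C4 and S3, are the atoms that find new partners, and N2 gains none. C4-C5 forms, joining the aryl-bearing carbon to the bromine-bearing carbon. S3-C7 forms, joining the sulfur to the methyl-bearing carbon. That makes two new bonds, and nothing breaks as drawn. C4-N2 is drawn as a triple bond in the nitrile sulfide and as a ring bond in the product. C5-C7 goes the same way, from the triple bond of the alkyne to a ring bond.

The product is `C[c:7]1[s:3][n:2][c:4](-c2cc(F)cc(F)c2)[c:5]1Br`, a five-membered ring of one sulfur, one nitrogen and three carbons. Walking round it: S3, N2, C4, C5, C7, and back to S3. The nitrogen-sulfur link of the starting chain stays in place and closes one side of the ring. The aryl ring stays on C4, bromine on C5 and the methyl group on C7, so the aryl and bromine groups end up on neighbouring ring carbons, and the methyl-bearing carbon ends up bonded to sulfur. The formal charges on N2 and S3 are gone in the product as drawn.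

How far have C4-C5 and S3-C7 come at the saddle point, with a path followed from it down to both ends?

At B3LYP-D3(BJ)/def2-SVP in the gas phase: electronic energies, counted from the complex of the two partners; a bond's progress is the share made of its change in Wiberg bond order between the path's two ends.

The barrier comes to 16.9 kcal/mol, the reaction energy to -74.9 kcal/mol.

The saddle point has C4-C5 at 2.36 Å (bond order 0.21) and S3-C7 at 2.73 Å (bond order 0.22).

On the mean the two forming bonds have come 18% of their way at the saddle point; the 205 steps of its class computed alike show a median of 18%, eight of ten between 16% and 20%: this step lies inside that span.

Of these steps the half with a reaction energy of -75.4 kcal/mol or under has its saddle points at a median of 17%, the other half at 19%: in this class the bonds have come less far at the saddle points of the more downhill steps; this step is of the less downhill half.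

Its class beside two others computed alike, in the order of their median reaction energies; each gives that median and the median of how far the bonds have come at the saddle points: this step's own class, 205 steps: -75.4 kcal/mol, 18%; 120 steps of the kind a propargyl Claisen-type [3,3]-sigmatropic rearrangement to an allene: -24.9 kcal/mol, 38%; 408 steps of the kind a cheletropic loss of sulfur dioxide from a 3-sulfolene to a diene: +1.1 kcal/mol, 54%.

A next step of this step's class has 2 points to allow for around the class's median: eight of ten or more of its steps keep within that; less far the more downhill that next step is. On the same geometries the more reliable ωB97M-V/def2-TZVP gives this step a reaction energy of -84.6 kcal/mol. At ωB97M-V/def2-TZVP the median reaction energy for this step's class would be about -83 kcal/mol in place of -75.4 kcal/mol. At ωB97M-V/def2-TZVP the median reaction energy for the cheletropic loss of sulfur dioxide from a 3-sulfolene to a diene would be about +14 kcal/mol in place of +1.1 kcal/mol.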